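`C=C[C:3]([CH:5]=[CH2:4])=[O:2].C1C[CH:7]=[CH:6]O1>>C=C[C:3]1=[CH:5][CH2:4][C@H:6]2OCC[C@H:7]2[O:2]1` Of the two carbons of the ring double bond in the cyclic enol ether, whose charge changes most toward positive on the way to the transition state? As drawn, a divinyl ketone meets a five-membered ring that holds one oxygen and one double bond. The bonds C4-C6 and O2-C7 form, closing a six-membered ring fused to the five-membered one. In the naming of the two molecules, partner A is `C=C[C:3](=[O:2])[CH:5]=[CH2:4]`, which bears O2, C3, C4 and C5, and partner B is `[CH:7]1=[CH:6]OCC1`, which bears C6 and C7. At the start of the computed path, the reactant end of the path is one complex in which the two partners lie side by side. Atom by atom, the IAO charge, at B3LYP-D3(BJ)/def2-SVP, in e at the reactant end of the path, then at the transition state, then at the product end: C4 -0.21, -0.21, -0.26; C5 -0.19, -0.22, -0.21; C3 0.35, 0.26, 0.19; O2 -0.44, -0.46, -0.37; C6 0.06, 0.04, 0.08; C7 -0.24, -0.05, 0.08. C7 is the carbon of the ring double bond that lies away from the ring oxygen, beside a methylene group, and it becomes bonded to the carbonyl oxygen O2; the largest shift toward positive charge among the labelled atoms on the way to the transition state is C7's: 0.19 e. The Wiberg bond orders (IAO basis, at B3LYP-D3(BJ)/def2-SVP) of the bonds that change, again at the reactant end of the path, the transition state and the product end: C4-C6 0.00, 0.42, 0.98; O2-C7 0.01, 0.33, 0.93; C5-C3 1.03, 1.32, 1.73; C4-C5 1.89, 1.44, 1.03; C3-O2 1.75, 1.43, 1.02; C6-C7 1.80, 1.39, 0.96. Over the bonds that form or break (C4-C6 and O2-C7), and not over those that only change their order, the synchronicity at the transition state comes to 0.89; at 1 all of them would have gone through the same share of their change in bond order. C4 is the terminal methylene carbon of the reacting vinyl group, and C6 is the ring carbon attached to the ring oxygen. In the mode that belongs to the single imaginary frequency of 540i cm-1 at the transition state, C4-C6 has the largest share of the stretching of the two forming bonds: 66%. The reacting atoms form a ring of six atoms at the exo transition state, and both molecules change shape to reach it: to reach its shape at the transition state partner A needs 16.4 kcal/mol of electronic energy and partner B 10.8 kcal/mol at B3LYP-D3(BJ)/def2-SVP in the gas phase: the larger part of the distortion is partner A's. Across C4-C6 and O2-C7 the calculation finds an electronic interaction energy of -10.9 kcal/mol between the two distorted partners at the transition state at B3LYP-D3(BJ)/def2-SVP in the gas phase. Reactant end of the path, transition state, product end: in that order, the sum of the Wiberg orders of the changing bonds that end at one atom: C7 (O2-C7 and C6-C7): 1.81, 1.72, 1.89, the transition state's neither the lowest nor the highest of the three by as much as 0.10. For the step that closes the six-membered ring through the vinyl and carbonyl groups, the computed result is a 24.0 kcal/mol barrier in electronic energy above the separated molecules at ωB97M-V/def2-TZVP//B3LYP-D3(BJ)/def2-SVP in the gas phase.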